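Start with the groups on the drawing, `C[C:5]#[N+:4][CH-:7][C:3](C1OCCO1)=[C:9](C)[CH3:2]>>C/[CH:5]=[N:4]/[CH:7]=[C:3](/C1OCCO1)[C:9](C)=[CH2:2]`. C5 carries a methyl group, and C9 carries two, one of them C2 with H2 among its hydrogens. C3 carries a dioxolane ring, joined through the carbon between its two oxygens. The step drawn here, read from left to right, is a [1,6] shift of hydrogen from a methyl group, cis to the dipole on the far carbon of the vinyl group, to the nitrile carbon of a C-vinyl nitrile ylide, giving a 2-azatriene.

What stands on the left? You see an open chain with a formal plus on N4, which is triply bonded to C5, and a formal minus on C7, which bears one hydrogen and links N4 to C3. C3 and C9 share the double bond of the vinyl group. And on the right? You see a neutral chain of three double bonds, with N4 in it. C5 now bears the former H2 beside its methyl group and has a double bond to N4. Which bonds are new, and which are gone? H2-C5 forms and H2-C2 breaks, as H2 passes from C2 to C5. C2-C9 rises to a double bond, C9-C3 drops to a single bond, and C3-C7 rises to a double bond. C2 stands as a methylene end on C9, next to the methyl group that C9 keeps.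

The two levels differ in how the energy is computed, not in the structures: the geometries are those of B3LYP-D3(BJ)/def2-SVP; a reaction energy is the difference between the reactant and the product, each at its lowest located minimum; electronic energies in the gas phase are used throughout. This step's reaction energy reads -23.4 kcal/mol at B3LYP-D3(BJ)/def2-SVP and -27.4 kcal/mol at ωB97M-V/def2-TZVP: the reaction energy shifts by -4.0 kcal/mol. Over 166 counted steps of this class, the shift has a median of -4.0 kcal/mol, eight of ten from -5.5 kcal/mol to -2.6 kcal/mol; this step, not one of those counted, lies inside that span. For a further step in this class, the estimate of the reaction energy at ωB97M-V/def2-TZVP is the value at B3LYP-D3(BJ)/def2-SVP less 4.0 kcal/mol, with a margin of 1.5 kcal/mol (how far that span reaches from its median); that margin is on the change of level alone. On this step -23.4 kcal/mol less 4.0 kcal/mol gives -27.4 kcal/mol, which is the value computed at ωB97M-V/def2-TZVP to the tenth; if the 4.0 kcal/mol is left out, the gap comes to 4.0 kcal/mol.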